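`F/[CH:8]=[C:4](\Cl)[CH+][CH:3]=[CH2:5]`

Which bonds have to be made and broken among C3, C4, C5 and C8 in `F/[CH:8]=[C:4](\Cl)[CH+][CH:3]=[CH2:5]>>F[C@H:8]1[CH2:5][CH+:3]C=[C:4]1Cl`? As drawn, from left to right, this step is a 4 pi electrocyclic ring closure of a pentadienyl cation.

The bond to be made is C5-C8, and it joins the two ends of the chain. Nothing on the drawing breaks outright. C5-C3 drops to a single bond, and C4-C8 drops to a single bond.

The reactant is an open chain of five carbons with a formal positive charge. Read from one end, it runs C8, C4, an unlabelled middle carbon, C3, C5. C8 bears fluorine and one hydrogen and is double-bonded to C4. C4 bears chlorine and no hydrogen. The middle carbon bears one hydrogen and the drawn positive charge, and single bonds link it to C4 and C3. C3 bears one hydrogen and is double-bonded to C5, and C5 is a methylene end with two hydrogens. Fluorine and chlorine stand on the same side of the C4-C8 double bond as drawn. Both halogens lie at the C8 end of the chain, and the C5 end carries hydrogen alone.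

The product is a five-membered carbon ring, closed by the new C5-C8 bond. C8 is now a ring carbon bearing fluorine and one hydrogen, and it is drawn as a stereocentre. C5 is a ring methylene. C3 now bears the drawn positive charge, and C4 keeps its chlorine and is double-bonded to the old middle carbon, which stays unlabelled.

Geometries from B3LYP-D3(BJ)/def2-SVP; on them electronic energies in the gas phase, barriers from the reactant at its lowest located minimum. At M06-2X/def2-TZVP this step's barrier is 12.0 kcal/mol, at ωB97M-V/def2-TZVP 10.8 kcal/mol: a move by -1.2 kcal/mol. The class's own record, 188 steps computed alike: a median move of -1.2 kcal/mol, eight of ten from -1.7 kcal/mol to -0.8 kcal/mol: this step lies inside that span. In eight of ten or more of these steps the class's median, added to the barrier at M06-2X/def2-TZVP, gave the barrier at ωB97M-V/def2-TZVP to within 0.5 kcal/mol: on a next step of the class computed alike allow for that much. On this step itself 12.0 kcal/mol with the median added gives 10.8 kcal/mol, 0.0 kcal/mol from the 10.8 kcal/mol at ωB97M-V/def2-TZVP: within that allowance; taken as it is, the barrier at M06-2X/def2-TZVP misses that at ωB97M-V/def2-TZVP by 1.2 kcal/mol; this step is itself among the 188 steps counted.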